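How far along its path does the saddle point of this step lie, and does that go with the other steps of its kind?

A patient answer starts at the reactant end of the path, where every bond is still as the left side draws it: `[BH3-:4][NH3+:5].CC[C:7](C(F)(F)F)=[O:9]>>[BH2:4][NH2:5].CC[C@@H:7](C(F)(F)F)[OH:9]`. As drawn, from left to right, this step is a transfer of two hydrogens from an amine borane to a carbonyl group.

Take the left side one molecule at a time. The amine borane, `[BH3-:4][NH3+:5]`, is a boron atom and a nitrogen atom joined by one bond. B4 carries three hydrogens and a formal negative charge, and N5 carries three hydrogens and a formal positive charge. Only one hydrogen on each atom is given a name here: H4 sits on B4 and H5 sits on N5. Keep your eye on those two atoms, because they are the ones that move. The remaining two hydrogens on B4 and the remaining two on N5 stay in place from one side of the arrow to the other.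

The second molecule is the ketone, `CC[C:7](=[O:9])C(F)(F)F`. Its carbonyl carbon is C7, and O9 is the carbonyl oxygen, double-bonded to C7 and bonded to nothing else. Besides O9, C7 bears two groups: an ethyl group and a trifluoromethyl group. The carbon of the trifluoromethyl group is bonded directly to C7, and it carries three fluorines. No bond inside either group changes.

Now read across the arrow. Two bonds form, H5-O9 and H4-C7, and two bonds break, H5-N5 and B4-H4. The hydrogen from boron ends on carbon, and the hydrogen from nitrogen ends on oxygen. C7-O9 drops to a single bond.

Look next at what stands on the right side. The alcohol, `CC[C@H:7]([OH:9])C(F)(F)F`, has four different groups on C7: H4, the hydroxyl group made of O9 and the former H5, the ethyl group and the trifluoromethyl group. Its drawing gives C7 one defined configuration. The other product, `[BH2:4][NH2:5]`, keeps B4 and N5 bonded to each other, each with two hydrogens, and it is drawn with the formal charges gone. All of these changes belong to the same step, with one saddle point between its two ends.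

Counted from the complex of the two partners, the energies are electronic, at B3LYP-D3(BJ)/def2-SVP in the gas phase; how far a bond has come is measured by the share made of its change in Wiberg bond order from end to end of the path. The step has a barrier of 6.6 kcal/mol and a reaction energy of -22.0 kcal/mol. At the saddle point H5-O9 measures 1.42 Å (bond order 0.25), H4-C7 measures 1.42 Å (bond order 0.39), H5-N5 measures 1.12 Å (bond order 0.64) and B4-H4 measures 1.36 Å (bond order 0.53). At the saddle point the four forming and breaking bonds have come 35% of their way on the mean; its class, 235 steps computed alike, has a median of 38%, with eight of ten from 34% to 40%: this step lies at the lower edge of that span, within a point of its end. Halved at the median of their reaction energies, -17.5 kcal/mol, these steps show a median of 36% at the saddle points of the more downhill half and of 39% in the other half: in this class the bonds have come less far at the saddle points of the more downhill steps; this step is of the more downhill half. Its class beside two others computed alike, in the order of their median reaction energies; each gives that median and the median of how far the bonds have come at the saddle points: a Diels-Alder reaction, 3,936 steps: -35.1 kcal/mol, 35%; this step's class, 235 steps: -17.5 kcal/mol, 38%; a 1,2-shift of silicon from carbon to oxygen in an acylsilane, 56 steps: +31.7 kcal/mol, 53%. On a next step of this step's class allow for 4 points to either side of the class's median: eight of ten or more of its steps lie within that; less far the more downhill that next step is.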